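How high is the barrier for swinging the piperazine ring around its amide link in this molecule? The drawing comes first, then the numbers: `Cc1c(C)c2c(c(C)c1O)C[CH2:4][C@@:5](C)([C:1]([N:2]1[CH2:3]CNC[CH2:6]1)=[O:7])O2`. A neural network potential named OrbMol v2 supplied coordinates and energies.

Reading it from the left, there is a benzene ring bearing three methyl groups and a hydroxyl group, fused to a six-membered ring that contains one oxygen. C5 is the carbon of that ring bonded to the ring oxygen. It also holds a methyl group, the methylene C4 and the carbonyl carbon C1. C1 carries O7 and N2, and N2 belongs to a piperazine ring whose far nitrogen bears a hydrogen. The methylene groups C3 and C6 are the ring atoms bonded to N2. The moving bond is C1-N2, with O7 and C5 on its carbon end and C3 and C6 on its nitrogen end. What happens here is a turn around the bond from carbon to nitrogen of a tertiary amide.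

The drawing leaves several things open. Which ring methylene faces O7 at each end of the path? Does N2 keep all three of its bonds in one plane on the way up? How far does C1-N2 stretch at the top? Does the carbonyl group stay still on C5, or does it turn as well?

The side of O7 is held by C3 at the outset and by C6 at the finish. The torsion O7-C1-N2-C3 goes from about -5° through 71° at the top to about 145°. The dihedral angle O7-C1-N2-C6 is about 175° at the outset, -58° at the top and about 0° at the finish. At the top C3 and C6 straddle the carbonyl plane and lean toward O7. The angle sum at N2 goes from 360° at the outset to about 340° at the top and to 354° at the finish. C1-N2 measures 1.43 Å at the top, against 1.36 Å at the outset and 1.37 Å at the finish. C1-O7 runs from 1.22 Å through 1.20 Å at the top to 1.22 Å.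

The potential approximates ωB97M-V/def2-TZVPD.

Now for the link between the carbonyl carbon and the fused ring system. A turn about C5-C1 comes with the motion. At the top the dihedral angle C4-C5-C1-O7 comes to -125°; it is about -100° at the outset and about 180° at the finish. At the outset C1-C5 is 1.54 Å, at the top 1.54 Å, at the finish 1.56 Å.

Last come the energies, and where does the finish sit relative to the outset? Counting starts at the first minimum, with gas-phase electronic energy. The whole swing meets a 16.9 kcal/mol barrier. The path began from one starting conformer. The second minimum sits 10.6 kcal/mol above the first. That leaves a return barrier of 6.3 kcal/mol. Just one of the two paths over the top was calculated.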